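Your task is to find the ring of four reacting atoms at the saddle point of this step: `C[C:1](=[C:7]=O)[CH:5](N)O>>C[CH:1]1[C:7](=O)[C:5]1(N)O`. What changes in this step is this: a carbon-carbon bond forms, a carbon-hydrogen bond forms, a carbon-hydrogen bond breaks and a carbon-carbon double bond becomes a single bond; the class of this step holds steps that start from one molecule, taken from a public data set and computed anew, that share one pattern of such changes with it. For the class it counts which bonds change and which of them share an atom, nothing else in the molecule; no member has more than 9 non-hydrogen atoms.

Which four atoms are they? Taken round the ring at the saddle point, they are C1, C7, C5 and H5. What do you have at the start? The reactant is a ketene: C7 carries the oxygen and is double-bonded to C1. C1 also bears a methyl group and C5. What sits on C5? Besides C1, it bears an amino group, a hydroxyl group and H5.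

Now, which bonds change? C5-H5 breaks, and C1-H5 forms. C5-C7 forms, and C1-C7 drops to a single bond. What do you get? The product is a cyclopropanone, and its new three-membered carbon ring is made of C1, C7 and C5. C1 now bears the methyl group and the former H5, C7 is the ring's carbonyl carbon, and C5 bears the amino and hydroxyl groups.

In this class one molecule passes through the saddle point; level, geometries and harmonic frequencies: B3LYP-D3(BJ)/def2-SVP, gas phase; both barriers count from the minimum at the reactant end of the path. Zero-point energy is what a molecule's vibrations keep at absolute zero; a barrier takes in its change from starting point to saddle point. This step has an electronic barrier of 77.1 kcal/mol; with zero-point energy it stands at 73.6 kcal/mol: a correction of -3.5 kcal/mol. In the 53 steps counted for this class the median correction is -3.5 kcal/mol, four in five from -4.1 kcal/mol to -2.7 kcal/mol; this step's correction lies inside that range. The rule to carry over: electronic barrier less 3.5 kcal/mol gives the barrier with zero-point energy, within 0.8 kcal/mol for at least four in five counted steps. Checked on this step itself: 73.6 kcal/mol from the rule, 73.6 kcal/mol from the calculation, a distance of 0.0 kcal/mol, inside the margin.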